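A: The step as drawn: `c1(OC)ccc(cc1)C([C:8](=[CH2:5])[C@H](c1c(Cl)cc(Cl)cc1)O)=O.C[N:9]([CH2:3])C>>[C@@H](c1c(Cl)cc(Cl)cc1)(O)[C:8](C(=O)c1ccc(OC)cc1)[CH2:5][CH2:3][N:9](C)C`. The forecaster reasoned that the dimethylaminomethyl radical would be strongly nucleophilic, because the nitrogen lone pair should feed the singly occupied orbital on C3.

B: As drawn, the step is an attack of a carbon radical at the methylene end of an alkene that bears a carbonyl group. What would the substrate bring to that encounter?

A: The forecaster argued that the aryl ketone should lower the acceptor orbital of the alkene. It expected the para methoxy group on the ring to blunt this slightly.

B: Which carbon would the radical attack?

A: The forecaster pictured attack at C5 as open. It expected the neighbouring carbon with the hydroxyl group and the dichlorophenyl ring to hinder C5 only marginally. The new radical should then sit on C8, where it would be tertiary and stabilised by the carbonyl group.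

B: What would that mean for the transition state?

A: The forecaster argued that polar matching should help the step. It also reasoned that the exchange of a pi bond for a stronger sigma bond should make the step clearly exothermic. It concluded that the transition state should be early, with a long forming C5-C3 bond.

B: And what would set the height of the barrier?

A: The forecaster judged that the intrinsic electronic part should be low. It expected an added cost in free energy, because contact between the partners would be partly given up and the soft modes between them would tighten.

B: Then let us have the calculation.

A: Barriers start from the two partners' complex, as gas-phase free energy (1 atm, 298 K, low modes after Grimme). A neural network potential named OrbMol v2 yielded both energies and geometries.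

B: How high is the climb?

A: This step has a 4.7 kcal/mol barrier. The blind guess of 6.0 kcal/mol for the barrier lay 1.3 kcal/mol too high. The barrier is counted from a single conformer and arrangement of the partners, and a lower one may exist.

B: And the overall balance?

A: The computation shows a -15.0 kcal/mol reaction energy, from start to end of the path.

B: What do the alkene carbons show?

A: The geometries have C5-C8 at 1.33 Å at the reactant end, a C5-C8 distance of 1.36 Å at the saddle and a C5-C8 distance of 1.49 Å at the product end.

B: And the bond to nitrogen?

A: Here the three pictures give N9-C3 at 1.37 Å at the start of the path, an N9-C3 distance of 1.36 Å in the transition state and an N9-C3 distance of 1.45 Å at the product end of the path.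

B: Now the new bond.

A: The two relevant geometries show C5-C3 of length 1.55 Å at the path's end and a C5-C3 distance of 2.47 Å in the transition state. The guess of 2.40 Å for C5-C3 was 0.07 Å too short. The potential imitates ωB97M-V in def2-TZVPD.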